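A: The step is `CN(C)/[C:3](=[CH:5]/[CH:8]=[CH2:2])[CH:6]=[CH2:4]>>CN(C)[C:3]1=[CH:6][CH2:4][CH2:2][CH:8]=[CH:5]1`. One sigma bond has to be made, C2-C4, between the two methylene ends of the chain, and no sigma bond is broken. C2-C8, C5-C3 and C6-C4 are double bonds in the reactant, and each drops to a single bond.

B: And the two double bonds of the product?

A: C8-C5 rises to a double bond, and C3-C6 rises to a double bond. Both are drawn as single bonds in the reactant.

B: So three double bonds in an open chain become two double bonds in a ring?

A: Yes. Read along the chain, the carbons run C2, C8, C5, C3, C6, C4, and joining the two ends closes a six-membered ring.

B: Where does the dimethylamino group stand?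

A: On C3, in both structures, and its carbon-nitrogen bond is untouched. The chain is unsymmetrical: C3 is the third carbon from the C4 end and the fourth from the C2 end. In the reactant the double bond at C3 runs to C5, and in the product it runs to C6.

B: Does any hydrogen change its carbon?

A: None does. C2 and C4 are methylene ends in the reactant and ring methylene groups in the product, and C8, C5 and C6 each keep their one hydrogen.

B: How does the group lie in the ring?

A: Among the ring atoms, C3 alone carries a group other than hydrogen. It is flanked by C5 and C6, and C2 stands across the ring from it.

B: How high is the saddle point between these two structures?

A: No structure was relaxed in a solvent: each number there rests on single points at the gas-phase geometries and is set against the gas phase; energies are electronic, at B3LYP-D3(BJ)/def2-SVP, the barrier counted from the minimum at the reactant end of the path; 0.5 kcal/mol or less counts as about the same. The calculation gives the ring closure a barrier of 24.0 kcal/mol in the gas phase.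

B: With the conductor-like model, acetonitrile lowers the barrier by 0.6 kcal/mol; toluene lowers it by 0.4 kcal/mol: the second counts as about the same as in the gas phase.

A: With SMD, acetonitrile lowers the barrier by 1.4 kcal/mol; toluene lowers it by 0.9 kcal/mol.

B: Between the conductor-like model and SMD the barrier differs most for acetonitrile: by 0.8 kcal/mol, SMD's being the lower.

A: Charges are IAO charges.

B: The labelled atoms are, as drawn, the chain carbons C2, C8, C5, C3, C6 and C4: at them C2-C4 forms, C8-C5 and C3-C6 each rises to a double bond, and C2-C8, C5-C3 and C6-C4 each drops to a single bond.

A: Signs aside, the labelled atoms bear about as much charge at the transition state as at the reactant end of the path. Take 100 steps computed alike whose labelled atoms bear about as much charge, signs aside, at the transition state: acetonitrile in the conductor-like model lowers the barrier in 51 of them, leaves it about the same in 33 and raises it in 16; this step is among the 51 with the lower barrier; in SMD acetonitrile lowers this step's barrier.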